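Let us begin at the board with what the forecaster can see: the drawn reaction, the two bonds that change, and the question asked. What it cannot see is any number from the calculation. We write the step down: `o1c(-c2[nH]ncc2)ccc1/C=N/NC[C@@H]1C[N:9](C[C@H](C(=O)O)C1)CCC[CH2:6][Br:2]>>[C@@H]1(C[C@@H](C(O)=O)C[N+:9]2(C1)CCC[CH2:6]2)CN/N=C/c1oc(-c2[nH]ncc2)cc1.[Br-:2]`.

This is a cyclisation in which an amine drives out bromide from its own chain. Reading the drawing, N9-C6 forms and C6-Br2 breaks. A chain of four carbons hangs on N9 and ends in C6, which bears Br2. The reactant has one saturated ring of six members around the nitrogen. The product gains a second ring of five members and carries a formal positive charge, with bromide as the separate anion.

The forecaster reasoned that a five-membered ring should close with ease because the tether would let the nitrogen reach the back of the carbon-bromine bond. It argued that only a few rotors should be frozen, so the free energy barrier should lie close to the electronic one. The forecaster thought the main penalty would be the separation of charge in a neutral molecule. The forecaster argued that some relief should come from the amine, from bromide as a good leaving group and from the large molecule. It judged that penalty and relief should set the height of the barrier between them. The forecaster reasoned that the separation of charge should push the transition state late. The forecaster pictured the carbon-bromine bond as strongly stretched at the transition state. It expected the new bond to nitrogen to be fairly short.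

Now we turn to the calculation. The source of both geometries and energies is a neural network potential, OrbMol v2. Barriers start from the minimum at the start of the path, as gas-phase free energy (low modes treated after Grimme, 1 atm and 298 K), unless said otherwise.

How high is the step? In the calculation the step has a barrier that comes to 25.2 kcal/mol. The blind forecast of 24.0 kcal/mol for the barrier ended up 1.2 kcal/mol too low. The step as a whole has a reaction energy of 0.7 kcal/mol from start to end of the path, where the products lie together as an ion pair. The path started from a single initial conformer.

Next we put the two outer pictures side by side on the board. The reactant has C6-Br2 at 1.95 Å at the path's reactant end, and the product has N9-C6 at 1.51 Å in the path's last minimum. Then we draw the saddle point between them. GFN2-xTB yielded the Wiberg bond orders. The saddle point has N9-C6 with a bond order of 0.35 at the transition state and C6-Br2 with a bond order of 0.53.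

Now the distances in that same picture, one bond at a time. On the nitrogen side, the saddle point shows an N9-C6 length of 1.99 Å at the transition state. The guess of 2.08 Å for N9-C6 proved 0.09 Å too long. On the bromine side, the saddle point shows C6-Br2 at 2.52 Å at the saddle point. The forecast of 2.50 Å for C6-Br2 turned out 0.02 Å too short. The potential imitates ωB97M-V/def2-TZVPD. The reaction energy is uphill only because nothing solvates the ions in the gas phase: in a polar solvent such a ring closure runs downhill, to the ammonium salt.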